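`[CoH:6]<-1(<-[P:3](c2ccccc2)(C)C)(<-[C-]#[O+])(<-[CH2:2]=[CH:1]1C(C)(C)C1=C(O)C(c2ccccc2C1=O)=O)<-[C-:5]#[O+]`

Our organic partner is a hydroxynaphthoquinone: on the ring carbon next to the hydroxyl sits a carbon with methyl groups, and that carbon carries a vinyl group, C1-C2, held side-on by Co6. We put the step on the board: `[CoH:6]<-1(<-[P:3](c2ccccc2)(C)C)(<-[C-]#[O+])(<-[CH2:2]=[CH:1]1C(C)(C)C1=C(O)C(c2ccccc2C1=O)=O)<-[C-:5]#[O+]>>[Co:6](<-[C-:5]#[O+])(<-[C-]#[O+])(<-[P:3](C)(C)c1ccccc1)[C@H:1]([CH3:2])C(C)(C)C1=C(C(=O)c2ccccc2C1=O)O`

Beside the alkene, H6 sits directly on Co6. At the start Co6 holds dimethylphenylphosphine and two carbon monoxide ligands. The drawing shows an insertion of an alkene into a cobalt-hydrogen bond that gives the branched alkyl. We read the end of the drawing next. C2 has become a methyl group, and C1 now carries Co6, that methyl group, its own hydrogen and the carbon with the methyl groups. The drawing also gives C1 a defined configuration. Within the quinone, the fused benzene ring, the carbonyls and the hydroxyl keep their bonds, and our eyes stay on H6, C1, C2 and the metal.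

Now the board needs numbers. The neural network potential OrbMol v2 provided both energies and geometries; OrbMol v2 was fitted to ωB97M-V/def2-TZVPD, and a small network taught at this level on like steps corrected geometries and energies alike.

The drawing leaves us some questions. How does the alkene lie against the cobalt-hydrogen bond as the hydrogen starts to move? At the start the alkene lies across the line from Co6 to H6, and at the transition state it is still partly turned. Where does P3 stand on the metal? On Co6, P3 starts beside H6, and at the end it still stands beside H6. Does the metal release C2 and H6 in the product form? The drawing leaves it out, but at the end H6 and C2 are still held by Co6, an agostic contact. In which spin state do we work? The complex was taken as a singlet throughout.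

Now the motion itself. C2-H6 forms while Co6-H6 and Co6-C2 turn into an agostic contact. C2-H6 moves from 1.63 Å at the saddle point to 1.17 Å in the product form. On the metal side, Co6-H6 is 1.49 Å in the transition structure, against 1.47 Å in the reactant form and 1.73 Å in the product form, and Co6-C2 goes from 2.06 Å through 2.08 Å at the transition state to 2.19 Å. Along the old alkene, C1-C2 comes to 1.42 Å in the transition structure, against 1.39 Å in the reactant form and 1.50 Å in the product form, while Co6-C1 is 2.06 Å in the transition structure and 1.96 Å in the product form. We glance at the ligands too: Co6-P3 is 2.18 Å in the reactant form, 2.22 Å in the transition state and 2.22 Å in the product form, and Co6-C5 passes from 1.80 Å through 1.77 Å in the transition structure to 1.76 Å.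

Energies come next. The scale is gas-phase electronic energy, from the first minimum. We read a climb of 11.5 kcal/mol to the saddle point. The path was traced from a single initial conformer. The second minimum sits 1.2 kcal/mol above the first, and the product form then faces a barrier of 10.3 kcal/mol for the way back.

We end with the edges of this walk. The electronic energies include no zero-point energy, while a hydrogen moves in this step. Forms with the ligands rearranged were not computed. No other reactive group of the molecule was examined. Which carbon ends on cobalt was set by the drawing and not found by the calculation.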